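Study notes on one step, starting from what sits on and next to the reacting atoms: `CC(=O)c1cc[n:1]cc1.C[C:9]1(C(F)(F)F)[O:7][O:6]1>>CC(=O)c1cc[n+:1]([O-:7])cc1.C[C:9](C(F)(F)F)=[O:6]`.

The step drawn here, read from left to right, is an oxidation of a pyridine at nitrogen to its N-oxide by a dioxirane.

Each side of the arrow holds two molecules. The pyridine is a six-membered ring of five carbons and N1. As drawn, N1 bears no substituent and no formal charge, and its two ring neighbours are carbons that each carry a hydrogen. An acetyl group stands on the ring carbon opposite N1, with two ring carbons between them on either side; its carbonyl carbon is bonded to the ring and to a methyl group.

The dioxirane is a three-membered ring made of C9, O7 and O6: the two oxygens are bonded to each other, and each is bonded to C9. Neither oxygen carries a substituent or a formal charge. C9 has four bonds, two to the ring oxygens, one to a methyl group and one to a trifluoromethyl group, whose carbon bears three fluorines.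

Now the changes between the labelled atoms. N1-O7 forms, joining the ring nitrogen to one oxygen of the dioxirane. O7-O6 breaks and O7-C9 breaks, and the three-membered ring is opened. O6-C9 rises to a double bond.

New in the products: N1 bears a formal positive charge and a bond to O7, and O7 bears a formal negative charge and has N1 as its one bonded neighbour. C9 is the carbonyl carbon of a ketone, with O6 as its carbonyl oxygen.

Harmonic frequencies, geometries and energies all come from B3LYP-D3(BJ)/def2-SVP; ideal gases, 1 atm each, 298.15 K; both barriers are heights above the separated molecules; throughout this class two molecules meet at the saddle point. A free energy of activation holds more than the electronic barrier: the changes in zero-point energy and thermal enthalpy, and the entropy change times minus the temperature. A barrier of 14.9 kcal/mol in free energy stands beside this step's electronic barrier of 2.7 kcal/mol: the correction is +12.2 kcal/mol. The entropy term alone comes to +12.1 kcal/mol: at the saddle point two molecules move as one unit, and free motion has turned into vibration. Four in five of 33 counted steps of the class show a correction from +9.9 kcal/mol to +12.5 kcal/mol, median +11.9 kcal/mol; this step's correction lies inside that range. For a further step of the class: its electronic barrier plus 11.9 kcal/mol, margin 2.0 kcal/mol: enough in at least four of five counted steps. Checked on this step itself: 14.6 kcal/mol from the rule, 14.9 kcal/mol from the calculation, a distance of 0.3 kcal/mol, inside the margin.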